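How high is the barrier that carries this ring out of its starting shape? The answer begins with the drawing.

`O=c1nc([N:3]2[CH2:4][CH2:1][N:7]([CH2:6]C3CCCCC3)[CH2:2][CH2:5]2)oc2c([N+](=O)[O-])cc(C(F)(F)F)cc12`

OrbMol v2 (a neural network potential) gave energies and geometries. Read the labels in turn: N3 is bonded to C4 and C5, C4 to C1, C1 to N7, N7 to C2, and C2 to C5. The chain C5-C2-N7-C1-C4-N3, completed by the bond N3-C5, is the ring that moves, and its carbons C4, C1, C2 and C5 carry only hydrogens. What happens here is a piperazine ring moving out of its chair.

Two groups sit on this ring, at its opposite nitrogens. N3 is bonded to a carbon of a fused ring system, and that carbon stands between a ring nitrogen and a ring oxygen. The same ring holds a carbonyl group and shares an edge with a benzene ring. The benzene ring bears a nitro group on the carbon beside the fusion carbon that holds the ring oxygen, and a trifluoromethyl group further round. N7 carries C6, a methylene group that links it to a cyclohexane ring.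

The drawing leaves several questions open. What shape does the ring reach at the end of the step? Does C6 stand axial or equatorial on N7 at the start? How far does the ring pucker along the way? Does N3 stay planar, and does N7 change its geometry? Is the starting chair the lower of the two chairs?

Take the shapes first. The ring begins as a chair and ends as a twist-boat. In the chair, C6 on N7 is axial. At the top the total pucker of the ring comes to 0.59 Å; it is 0.53 Å in the chair and 0.75 Å in the twist-boat.

Now follow the two nitrogens, beginning with the one bonded to the fused ring system. At the top the total of the bond angles around N3 comes to 360°; it is about 360° in the chair and about 360° in the twist-boat. The angle sum at N7 goes from about 335° in the chair to 336° at the top and to about 340° in the twist-boat.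

The energies complete the answer. The zero is the starting form, with gas-phase electronic energy. The step from the chair carries a 5.1 kcal/mol barrier. A single starting conformer stands behind the barrier. The twist-boat faces a barrier of 2.2 kcal/mol for the way back. Counted from the start, the final form is 2.9 kcal/mol higher. The potential imitates ωB97M-V/def2-TZVPD. Whether this chair is the lower of the two was not computed. The opposite chair lies beyond this step and was not calculated.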